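`COC(=O)C[C:5]#[N+:4][S-:3].COC(=O)[CH:7]=[CH2:2]>>COC(=O)C[C:5]1=[N:4][S:3][CH2:2][C@H:7]1C(=O)OC`

`COC(=O)C[C:5]#[N+:4][S-:3].CS[CH:7]=[CH2:2]>>COC(=O)C[C:5]1=[N:4][S:3][CH2:2][C@@H:7]1SC`

The pair shown is made of two reactions of a single class: from left to right as drawn, a 1,3-dipolar cycloaddition of a nitrile sulfide to an alkene each time.

The single change: the group on C7 is a methoxycarbonyl group in the methoxycarbonyl member and a methylthio group in the methylthio member. On the left-hand side of each reaction stand two molecules. One is the same nitrile sulfide in both, with C5 triply bonded to N4, a formal plus charge on N4, a formal minus charge on S3, and a methylene carrying an ester group on C5. The other is the alkene, its double bond C7-C2 ending in a methylene at C2. The right-hand side of each reaction is one molecule with a five-membered ring and no formal charges. The ring runs C5, N4, S3, C2, C7 and back to C5. Two bonds form, C5-C7 and S3-C2. Nothing breaks outright. C7-C2 drops to a single bond, and C5-N4, triple on the left, is a double bond on the right. The changed group sits directly on C7, an atom whose bonds change, on both sides: on the left it is on an alkene carbon, on the right on a ring carbon bonded to C5 and C2. In the methoxycarbonyl member its carbonyl carbon is the atom bonded to C7, in the methylthio member its sulfur.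

The same structures, those optimised at B3LYP-D3(BJ)/def2-SVP, are used at both levels; a difference of 1.0 kcal/mol or less is too close to call; above that, the lower reaction energy is the more negative or less positive one; for both members the reaction energy is taken between the separate, relaxed molecules of the two sides, right-hand side less left-hand side; what is compared throughout is the electronic reaction energy in the gas phase.

At B3LYP-D3(BJ)/def2-SVP the methoxycarbonyl member shows a reaction energy of -47.4 kcal/mol, the methylthio member one of -48.6 kcal/mol: the methylthio member is lower in reaction energy by 1.2 kcal/mol.

At ωB97M-V/def2-TZVP the reaction energy of the methoxycarbonyl member is -54.3 kcal/mol and that of the methylthio member -54.7 kcal/mol; neither is named as the lower, since 0.4 kcal/mol is too close to call.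

The methylthio member's reaction energy less the methoxycarbonyl member's equals the energy of an exchange on paper, in which the methylthio member's reaction runs forwards and the methoxycarbonyl member's backwards.

From B3LYP-D3(BJ)/def2-SVP to ωB97M-V/def2-TZVP, -6.9 kcal/mol is the shift of the methoxycarbonyl member's reaction energy and -6.1 kcal/mol that of the methylthio member's: the difference goes from -1.2 kcal/mol to -0.4 kcal/mol, a change of 0.8 kcal/mol.

From 621 reactions of this class 1,131 pairs were formed and counted: the median sizes are 7.4 kcal/mol for the shift of a reaction energy and 0.5 kcal/mol for the change of a difference; in eight pairs out of ten the change stays at 1.1 kcal/mol or less; a lower member is named at B3LYP-D3(BJ)/def2-SVP in 879 pairs; at ωB97M-V/def2-TZVP that member stays lower in 798, gives way in none, and the call is too close in 81; this pair is part of that count.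

If a further pair from the class is to be judged, take the difference as it stands at B3LYP-D3(BJ)/def2-SVP and use that value at ωB97M-V/def2-TZVP: eight pairs out of ten stay within 1.1 kcal/mol; the ranking is kept in 798 of 879 ranked pairs; for a single reaction energy the median shift is 7.4 kcal/mol, two times the difference's 0.5 kcal/mol or more; whether either level is right in itself, these counts do not say.

For this pair the rule is off by 0.8 kcal/mol, a miss within the 1.1 kcal/mol that covers eight pairs in ten; at B3LYP-D3(BJ)/def2-SVP the lower reaction energy belongs to the methylthio member; at ωB97M-V/def2-TZVP the call is too close.

How often such an estimate holds was counted on some computed cases of the class; for further cases it may hold less often.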